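The bonds to be made and broken can be read from the drawn reaction, `C[CH2:4][OH:8].FC(F)[C:6](C(F)(F)F)=[O:9]>>C[CH:4]=[O:8].FC(F)[C@@H:6](C(F)(F)F)[OH:9]`: H4-C6 and H8-O9 form, while H4-C4 and O8-H8 break. The step drawn here, read from left to right, is an uncatalysed transfer of two hydrogens from an alcohol to a carbonyl group. H4 passes from C4 to C6, and H8 passes from O8 to O9. C4 carries a methyl group on both sides of the equation, and C6 carries a difluoromethyl group and a trifluoromethyl group on both sides. In the drawing, C4-O8 rises to a double bond and C6-O9 drops to a single bond. On the left C6 is a carbonyl carbon; on the right it bears four different groups, and the drawing marks its configuration.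

The saddle point and the minima on both sides were optimised at B3LYP-D3(BJ)/def2-SVP in the gas phase, and each other level below is a single point on those geometries. Two questions are open. How high does the saddle point lie above the separated molecules? How far do that figure and the reaction energy differ from one level to the next?

What follows is electronic energy at B3LYP-D3(BJ)/def2-SVP in the gas phase, with each barrier counted from the separated molecules, wherever nothing else is named. For the transfer of H4 and H8, the calculation finds a barrier of 9.1 kcal/mol in electronic energy above the separated molecules at B3LYP-D3(BJ)/def2-SVP in the gas phase. The overall step comes with a reaction energy of -13.2 kcal/mol in electronic energy between the separate, relaxed molecules of the two sides at B3LYP-D3(BJ)/def2-SVP in the gas phase.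

The first single point differs from the geometry's own level in the basis set alone. This single point yields a barrier of 12.6 kcal/mol in electronic energy above the separated molecules at B3LYP-D3(BJ)/6-31G(d)//B3LYP-D3(BJ)/def2-SVP in the gas phase. In electronic energy in the gas phase, the change from B3LYP-D3(BJ)/def2-SVP to B3LYP-D3(BJ)/6-31G(d)//B3LYP-D3(BJ)/def2-SVP raises the barrier, counted from the separated molecules, by 3.5 kcal/mol. For the overall step it yields a reaction energy of -12.6 kcal/mol in electronic energy between the separate, relaxed molecules of the two sides at B3LYP-D3(BJ)/6-31G(d)//B3LYP-D3(BJ)/def2-SVP in the gas phase.

The next two single points differ from the geometry's own level in both functional and basis set. What do they give for this same saddle point? The first of them yields a barrier of 18.1 kcal/mol in electronic energy above the separated molecules at M06-2X/def2-TZVP//B3LYP-D3(BJ)/def2-SVP in the gas phase. In electronic energy in the gas phase, the change from B3LYP-D3(BJ)/def2-SVP to M06-2X/def2-TZVP//B3LYP-D3(BJ)/def2-SVP raises the barrier, counted from the separated molecules, by 9.0 kcal/mol. The overall step now comes with a reaction energy of -13.6 kcal/mol in electronic energy between the separate, relaxed molecules of the two sides at M06-2X/def2-TZVP//B3LYP-D3(BJ)/def2-SVP in the gas phase.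

The remaining single point gives a barrier of 18.3 kcal/mol in electronic energy above the separated molecules at ωB97X-D/6-311+G(d,p)//B3LYP-D3(BJ)/def2-SVP in the gas phase. In electronic energy in the gas phase, the change from B3LYP-D3(BJ)/def2-SVP to ωB97X-D/6-311+G(d,p)//B3LYP-D3(BJ)/def2-SVP raises the barrier, counted from the separated molecules, by 9.2 kcal/mol. For the overall step it gives a reaction energy of -12.8 kcal/mol in electronic energy between the separate, relaxed molecules of the two sides at ωB97X-D/6-311+G(d,p)//B3LYP-D3(BJ)/def2-SVP in the gas phase.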